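`CCC[CH2:3][C@@H:9](C)[N+:6](C)(C)[O-:5]`

Let us look at the groups around the reacting atoms. C9 carries a methyl group and the nitrogen N6. N6 carries two methyl groups of its own and the oxygen O5, with a formal positive charge on N6 and a formal negative charge on O5. Next to C9 we have C3, a methylene carbon with a propyl chain and the hydrogen H3.

We write the step on the board as drawn: `CCC[CH2:3][C@@H:9](C)[N+:6](C)(C)[O-:5]>>CCC/[CH:3]=[CH:9]\C.C[N:6](C)[OH:5]`. Reading the two sides, H3-O5 forms, H3-C3 breaks, C9-N6 breaks, and C3-C9 rises to a double bond. As drawn, from left to right, this step is a Cope elimination.

The saddle point and the minima on both sides were optimised at B3LYP-D3(BJ)/def2-SVP, and each other level we use is a single point on those structures. How high is the barrier at that level? What does each other level give for this saddle point? And what separates the two sides of the step?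

One convention before we start. Unless the sentence names something else, read every energy as electronic energy at B3LYP-D3(BJ)/def2-SVP in the gas phase and every barrier as measured from the reactant at its lowest located minimum.

Our starting entry is a barrier of 19.9 kcal/mol in electronic energy above the reactant at its lowest located minimum at B3LYP-D3(BJ)/def2-SVP in the gas phase. Beneath it we write a barrier of 21.6 kcal/mol in electronic energy above the reactant at its lowest located minimum at B3LYP/6-31G(d)//B3LYP-D3(BJ)/def2-SVP in the gas phase. The third line carries a barrier of 23.7 kcal/mol in electronic energy above the reactant at its lowest located minimum at B3LYP-D3(BJ)/6-31G(d)//B3LYP-D3(BJ)/def2-SVP in the gas phase. Then comes a barrier of 21.8 kcal/mol in electronic energy above the reactant at its lowest located minimum at B3LYP-D3(BJ)/def2-TZVP//B3LYP-D3(BJ)/def2-SVP in the gas phase. Moving to another functional, we have a barrier of 21.3 kcal/mol in electronic energy above the reactant at its lowest located minimum at PBE0-D3(BJ)/def2-SVP//B3LYP-D3(BJ)/def2-SVP in the gas phase. The final line on this side of the board holds a barrier of 29.4 kcal/mol in electronic energy above the reactant at its lowest located minimum at M06-2X/6-311+G(d,p)//B3LYP-D3(BJ)/def2-SVP in the gas phase.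

Now the two ends of the step, in the same sequence. We begin with a reaction energy of 6.3 kcal/mol in electronic energy between the separate, relaxed molecules of the two sides at B3LYP-D3(BJ)/def2-SVP in the gas phase. Next we note a reaction energy of 0.6 kcal/mol in electronic energy between the separate, relaxed molecules of the two sides at B3LYP/6-31G(d)//B3LYP-D3(BJ)/def2-SVP in the gas phase. The third line carries a reaction energy of 9.5 kcal/mol in electronic energy between the separate, relaxed molecules of the two sides at B3LYP-D3(BJ)/6-31G(d)//B3LYP-D3(BJ)/def2-SVP in the gas phase. Then we have a reaction energy of 2.8 kcal/mol in electronic energy between the separate, relaxed molecules of the two sides at B3LYP-D3(BJ)/def2-TZVP//B3LYP-D3(BJ)/def2-SVP in the gas phase. After that comes a reaction energy of 9.7 kcal/mol in electronic energy between the separate, relaxed molecules of the two sides at PBE0-D3(BJ)/def2-SVP//B3LYP-D3(BJ)/def2-SVP in the gas phase. The column closes with a reaction energy of 7.1 kcal/mol in electronic energy between the separate, relaxed molecules of the two sides at M06-2X/6-311+G(d,p)//B3LYP-D3(BJ)/def2-SVP in the gas phase.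

Let us return to the barriers, all on those same geometries, and set them against the level at which those geometries were optimised. How far does the barrier shift at the other levels, and in which direction? Taking the second line of the barrier column, in electronic energy in the gas phase, the change from B3LYP-D3(BJ)/def2-SVP to B3LYP/6-31G(d)//B3LYP-D3(BJ)/def2-SVP raises the barrier, counted from the reactant at its lowest located minimum, by 1.7 kcal/mol. On the third line, in electronic energy in the gas phase, the change from B3LYP-D3(BJ)/def2-SVP to B3LYP-D3(BJ)/6-31G(d)//B3LYP-D3(BJ)/def2-SVP raises the barrier, counted from the reactant at its lowest located minimum, by 3.8 kcal/mol. On the fourth line, in electronic energy in the gas phase, the change from B3LYP-D3(BJ)/def2-SVP to B3LYP-D3(BJ)/def2-TZVP//B3LYP-D3(BJ)/def2-SVP raises the barrier, counted from the reactant at its lowest located minimum, by 1.9 kcal/mol. On the fifth line, in electronic energy in the gas phase, the change from B3LYP-D3(BJ)/def2-SVP to PBE0-D3(BJ)/def2-SVP//B3LYP-D3(BJ)/def2-SVP raises the barrier, counted from the reactant at its lowest located minimum, by 1.4 kcal/mol. And on the bottom line of the column, in electronic energy in the gas phase, the change from B3LYP-D3(BJ)/def2-SVP to M06-2X/6-311+G(d,p)//B3LYP-D3(BJ)/def2-SVP raises the barrier, counted from the reactant at its lowest located minimum, by 9.5 kcal/mol.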